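`CC(=O)[C:5]#[N+:8][O-:2].C1CC1[C:3]#[CH:1]`

Two bonds have to be made: C5-C3 forms and O2-C1 forms. That much can be read off `CC(=O)[C:5]#[N+:8][O-:2].C1CC1[C:3]#[CH:1]>>CC(=O)[c:5]1[n:8][o:2][cH:1][c:3]1C1CC1`. The partners are `CC(=O)[C:5]#[N+:8][O-:2]`, whose C5, N8 and O2 stand in a row, and `[CH:1]#[C:3]C1CC1`, whose alkyne carbon C3 carries the cyclopropyl group while C1 carries a hydrogen. The acetyl group stands on C5. In the product `CC(=O)c1nocc1C1CC1` the acetyl group and the cyclopropyl group are neighbours on the new ring. At the saddle point the reacting atoms form a ring of five atoms.

How high is the barrier? A sceptic has to ask back: which kind of energy, counted from where, with which method, in which medium? The convention comes before any value: unless something else is named, an energy here is an electronic energy at ωB97M-V/def2-TZVP on geometries from B3LYP-D3(BJ)/def2-SVP in the gas phase, and a barrier is counted from the separated molecules.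

On those terms the climb to the saddle point is a barrier of 13.8 kcal/mol in electronic energy above the separated molecules at ωB97M-V/def2-TZVP//B3LYP-D3(BJ)/def2-SVP in the gas phase.

What is the starting point if the two molecules meet and settle into a complex on the way? The same saddle point then has a barrier of 17.5 kcal/mol in electronic energy above the complex of the two partners at ωB97M-V/def2-TZVP//B3LYP-D3(BJ)/def2-SVP in the gas phase.

How far apart do the two zeros lie at the level of the geometries themselves? There, counted from the complex of the two partners the barrier in electronic energy at B3LYP-D3(BJ)/def2-SVP in the gas phase is 5.8 kcal/mol higher than counted from the separated molecules. One caution: in a basis of this size each partner borrows the other's basis functions once the two are close, which lowers the complex and the transition state by a few kcal/mol against the separated molecules (basis-set superposition).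

What do other methods make of the same structures? The answer is a row of four values: with the saddle point and the minima on both sides kept as optimised at B3LYP-D3(BJ)/def2-SVP, the barrier in electronic energy above the separated molecules in the gas phase comes to 8.8 kcal/mol at B3LYP-D3(BJ)/def2-SVP, 14.6 kcal/mol at ωB97X-D/6-311+G(d,p), 16.0 kcal/mol at ωB97X-D/def2-TZVP and 13.8 kcal/mol at ωB97M-V/def2-TZVP. Set against the level of the geometry, going from B3LYP-D3(BJ)/def2-SVP to ωB97X-D/6-311+G(d,p)//B3LYP-D3(BJ)/def2-SVP, in electronic energy in the gas phase, raises the barrier, counted from the separated molecules, by 5.8 kcal/mol. Likewise, going from B3LYP-D3(BJ)/def2-SVP to ωB97X-D/def2-TZVP//B3LYP-D3(BJ)/def2-SVP, in electronic energy in the gas phase, raises the barrier, counted from the separated molecules, by 7.1 kcal/mol.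

What remains to be known once the two molecules are no longer alone? The calculation finds that going from the gas phase to a conductor-like polarizable continuum model of toluene at B3LYP-D3(BJ)/def2-SVP, in electronic energy, raises the barrier, counted from the separated molecules, by 1.6 kcal/mol. Next, going from the gas phase to the SMD (solvation model based on density) continuum model of toluene at B3LYP-D3(BJ)/def2-SVP, in electronic energy, raises the barrier, counted from the separated molecules, by 2.3 kcal/mol. Then, going from the gas phase to a conductor-like polarizable continuum model of acetonitrile at B3LYP-D3(BJ)/def2-SVP, in electronic energy, raises the barrier, counted from the separated molecules, by 2.9 kcal/mol. Finally, going from the gas phase to the SMD (solvation model based on density) continuum model of acetonitrile at B3LYP-D3(BJ)/def2-SVP, in electronic energy, raises the barrier, counted from the separated molecules, by 3.2 kcal/mol.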